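What is the barrier of the step `O=C(c1cccc[c:6]1-[c:4]1[n:8][o:2][c:3](=O)[o:9]1)C(F)(F)F>>O=C(c1cccc[c:6]1[N:8]=[C:4]=[O:9])C(F)(F)F.O=[C:3]=[O:2]`, and what does its transition state look like?

The forecaster could see the drawn structures, the bonds that change, the level and the medium; it could see no number of the calculation. The reactant `O=C(c1cccc[c:6]1-[c:4]1[n:8][o:2][c:3](=O)[o:9]1)C(F)(F)F` holds a five-membered ring of C4, N8, O2, C3 and O9, and C3 carries a further oxygen as a carbonyl group. C4 is joined to a benzene ring through C6, and the ring carbon next to C6 bears a trifluoroacetyl group. The products are `[O:9]=[C:4]=[N:8][c:6]1ccccc1C(=O)C(F)(F)F` and `O=[C:3]=[O:2]`. The step drawn here, read from left to right, is a loss of carbon dioxide from a dioxazolone to an isocyanate (the Lossen type). In the drawing, C6-N8 forms, while C6-C4, N8-O2 and C3-O9 break. C3 and O2 leave with the carbonyl oxygen as carbon dioxide, and C4 keeps N8 and O9 as the central carbon of the new cumulated group. C4-O9 rises to a double bond, and O2-C3 rises to a double bond in the departing molecule.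

The forecaster reasoned that the weak nitrogen-oxygen bond would stretch and that electron deficiency would develop at N8. It expected C6 to supply electrons to that nitrogen while leaving C4. The forecaster pictured the aryl ring sliding from C4 to N8. The forecaster argued that a migrating aryl group should donate pi density into the new bond. The forecaster thought the ortho trifluoroacetyl group should make the ring electron-poor and slower to migrate. The forecaster judged that the nitrogen-oxygen cleavage would set the barrier, and that it would have to lead the way before the aryl shift could deliver its stabilization. It expected a barrier somewhat above that of a donor-substituted analog. At the transition state the nitrogen-oxygen bond should be stretched and still present, and the new C6-N8 bond should still be long, with C6 bridging between C4 and N8. The forecaster concluded that the transition state should be central overall, with bond breaking advanced and bond making only partly done.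

Now the energies. The level is M06-2X/def2-TZVP//B3LYP-D3(BJ)/def2-SVP in the gas phase and the energies are given in free energy (harmonic, 1 M), unless something else is named; a barrier is counted from the reactant at its lowest located minimum. The whole step comes with a reaction energy of -56.9 kcal/mol in free energy (harmonic, 1 M) between the separate, relaxed molecules of the two sides at M06-2X/def2-TZVP//B3LYP-D3(BJ)/def2-SVP in the gas phase. For the climb, the calculation gives a barrier of 42.3 kcal/mol in free energy (harmonic, 1 M) above the reactant at its lowest located minimum at M06-2X/def2-TZVP//B3LYP-D3(BJ)/def2-SVP in the gas phase. The blind forecast of 36.0 kcal/mol for the barrier in free energy (harmonic, 1 M) above the reactant at its lowest located minimum at M06-2X/def2-TZVP//B3LYP-D3(BJ)/def2-SVP in the gas phase came out 6.3 kcal/mol too low.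

The saddle point at the top of that climb has a single imaginary frequency of 421i cm-1, and the path runs in one stage.

Next comes the geometry, bond by bond. The new bond C6-N8 ends at a C6-N8 distance of 1.38 Å at the product end of the path, and the optimised saddle point has a C6-N8 distance of 2.15 Å at the transition state. The forecast of 2.05 Å for C6-N8 came out 0.10 Å too short, which counts as a hit. For N8-O2 the path runs from an N8-O2 distance of 1.41 Å at the reactant end of the path to an N8-O2 distance of 1.91 Å at the transition state. The forecast of 1.85 Å for N8-O2 came out 0.06 Å too short, which counts as a hit. The ring bond C3-O9 goes from a C3-O9 distance of 1.38 Å at the reactant end of the path to a C3-O9 distance of 2.16 Å at the transition state. The link to the benzene ring, C6-C4, goes from a C6-C4 distance of 1.47 Å at the reactant end of the path to a C6-C4 distance of 1.54 Å at the transition state.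

How far has each bond come? The charges are IAO charges and the bond orders are of Wiberg's kind, in the IAO basis, at B3LYP-D3(BJ)/def2-SVP. The new bond stands at a bond order of 0.16 for C6-N8 at the transition state. The three breaking bonds stand at a bond order of 0.83 for C6-C4, a bond order of 0.36 for N8-O2 and a bond order of 0.18 for C3-O9. Beside them come a bond order of 1.52 for C4-O9 and a bond order of 1.67 for O2-C3. The ring oxygen that stays with C4 is O9, and the calculation has O9 with a charge of -0.29 e at the reactant end of the path and O9 with a charge of -0.46 e at the transition state. C6-N8 has covered 14% of the way to its product bond order, and C6-C4 has covered 19% of the way to its product bond order. N8-O2 has covered 64% of the way to its product bond order, and C3-O9 has covered 81% of the way to its product bond order. Along the path N8-O2 changes before C6-C4, and along the path C3-O9 changes before C6-N8. As for the motion across the saddle point, of the stretching of the four forming and breaking bonds in the imaginary mode, N8-O2 makes up 43%. The four forming and breaking bonds have made 45% of their change in bond order on average at the transition state. The step has a synchronicity of 0.58 at the transition state. The blind forecast that the transition state would be central holds: the saddle point is central.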